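The bonds to make and break come straight off the drawing, `C/C(c1cccnc1)=[C:8]1\[CH2:3][C:9](=O)[O:5]1>>CC(c1cccnc1)=[C:8]=[CH2:3].O=[C:9]=[O:5]`: C3-C9 and O5-C8 have to break. The step drawn here, read from left to right, is a loss of carbon dioxide from a 4-alkylidene beta-lactone to an allene. The starting material, `C/C(=[C:8]1\[CH2:3][C:9](=O)[O:5]1)c1cccnc1`, holds a four-membered lactone ring. In that ring, C8 is bonded to C3, C3 to C9, C9 to O5, and O5 back to C8. C3 is a methylene carbon carrying two hydrogens. C9 is the carbonyl carbon, with a doubly bonded oxygen of its own outside the ring. C8 has a double bond out of the ring to a carbon that bears a methyl group and a pyridine ring. That pyridine is attached through a ring carbon with one further ring carbon between it and the ring nitrogen. On the product side stand two separate molecules, and neither holds a bond between atoms that were apart in the reactant. The allene `[CH2:3]=[C:8]=C(C)c1cccnc1` has C8 as its central carbon, with C3 as its methylene end, and the C3-C8 bond rises to a double bond. The other product, carbon dioxide, `O=[C:9]=[O:5]`, is C9 with two doubly bonded oxygens, one of them O5, and the C9-O5 bond rises to a double bond. Electronic energies in the gas phase are used throughout; both levels are run on one set of geometries, from B3LYP-D3(BJ)/def2-SVP; a reaction energy is the difference between the separate, relaxed molecules of the two sides. This step's reaction energy reads -2.4 kcal/mol at B3LYP/def2-SVP and 0.9 kcal/mol at B3LYP-D3(BJ)/def2-SVP: the reaction energy shifts by +3.3 kcal/mol; so the reaction energy changes sign with the level. Within the class, over 60 counted steps, the shift has a median of +3.3 kcal/mol, eight of ten from +2.9 kcal/mol to +4.5 kcal/mol; among those counted, this step lies inside that span. With a further step of this class in hand, the class's rule gives that step's reaction energy at B3LYP-D3(BJ)/def2-SVP as the one at B3LYP/def2-SVP plus 3.3 kcal/mol, allowing 1.2 kcal/mol, as far as that span reaches from the median; what the margin covers is the shift's spread among the counted steps, not the error of either level. Worked on this step, -2.4 kcal/mol plus 3.3 kcal/mol makes 0.9 kcal/mol: the value at B3LYP-D3(BJ)/def2-SVP, to the tenth.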